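`CO[C:3](=O)[C@@:9]1(C)[CH:6]=[CH:7][C:8](C#N)=[CH:4]1`

The ester carbon C3 sits on the ring carbon C9, which also bears a methyl group. C9 is the one saturated carbon of the five-membered ring. Its neighbour C6 carries a hydrogen and is doubly bonded to C7. The cyano group stands on C8, which is doubly bonded to C4, and C4 is joined to C9.

The step as drawn is `CO[C:3](=O)[C@@:9]1(C)[CH:6]=[CH:7][C:8](C#N)=[CH:4]1>>CO[C:3](=O)[C@@H:6]1[C:9](C)=[CH:4][C:8](C#N)=[CH:7]1`. The step drawn here, read from left to right, is a [1,5]-sigmatropic shift of an acyl group around a cyclopentadiene ring. C3-C6 forms and C3-C9 breaks. In the ring, C9-C4 and C7-C8 each rise to a double bond, while C6-C7 and C8-C4 each drop to a single bond.

What would one expect from these structures alone? The forecaster reasoned that the ring diene would donate into the low-lying carbonyl antibonding orbital of the ester group. It reasoned that the cyano group on C8 would stabilise a partial negative charge developing in the ring. Both features should lower the barrier compared with a plain alkyl migration. The forecaster then estimated what the barrier would be. The forecaster expected the product to be noticeably more stable than the reactant, with the methyl group on a trigonal carbon. That gain should push the transition state toward the reactant side and make it early. The forecaster inferred that C3-C9 would therefore change before C3-C6. The forecaster pictured a single stage with no intermediate.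

Now the path itself, from the reactant end. Here the level is B3LYP-D3(BJ)/def2-SVP in the gas phase, energies are told in electronic energy and a barrier is measured from the minimum at the reactant end of the path, save where something else is named. By bond order is meant the Wiberg bond order in the IAO basis. The bonds to watch are C3-C6 and C3-C9, both at C3. Around C3, once 26% of the stretch of the path in which the bonds change lies behind, the electronic energy at B3LYP-D3(BJ)/def2-SVP in the gas phase has come to 14.8 kcal/mol above the minimum at the reactant end of the path; C3-C6 measures 2.16 Å (bond order 0.10), C3-C9 measures 1.66 Å (0.78).

Where does the transition state lie? The transition state lies at 51% of the stretch of the path in which the bonds change.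

How high does that point stand? The calculation gives a 30.3 kcal/mol barrier above the minimum at the reactant end of the path, in electronic energy at ωB97M-V/def2-TZVP//B3LYP-D3(BJ)/def2-SVP in the gas phase. For the path itself the figure is a 27.6 kcal/mol barrier above the minimum at the reactant end of the path, in electronic energy at B3LYP-D3(BJ)/def2-SVP in the gas phase. The blind forecast of 27.0 kcal/mol for the barrier in electronic energy above the minimum at the reactant end of the path at B3LYP-D3(BJ)/def2-SVP in the gas phase was 0.6 kcal/mol too low, which counts as a hit.

And by its bonds, where does this transition state stand between the two ends? The blind forecast that the transition state would be early does not hold: early or late is judged here by the bond orders: on average the two forming and breaking bonds have come 49% of their way at the transition state (early under 40%, late over 60%), which makes it central; the place on the way, in per cent of the stretch, is a second measure.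

Do C3-C9 and C3-C6 change together or one after the other? The blind forecast that C3-C9 would change before C3-C6 along the path stays open: the calculation does not settle it.

What shape does the change take overall? The forecast that the path would run in one stage holds: along the path the bonds change in one stage.

Then, at C3 once more, once 99% of the stretch of the path in which the bonds change lies behind, the electronic energy at B3LYP-D3(BJ)/def2-SVP in the gas phase has come to 4.5 kcal/mol above the minimum at the reactant end of the path; C3-C6 measures 1.56 Å (bond order 0.87), C3-C9 measures 2.29 Å (0.05). At 99% of that stretch the path is not yet at its end: the energy there lies 8.1 kcal/mol above the minimum at the product end of the path. The step has a reaction energy that comes to -3.6 kcal/mol between the minima at the two ends of the path, in electronic energy at B3LYP-D3(BJ)/def2-SVP in the gas phase.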